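`c1ccc(c(C)c1)[C:8](=[CH2:6])N(c1c(cccc1C)C)C(CCl)=O.C1C[CH:9]CCC1`

Two groups sit on C8 in `c1ccc(c(C)c1)[C:8](=[CH2:6])N(c1c(cccc1C)C)C(CCl)=O.C1C[CH:9]CCC1>>c1cc(c(c(c1)C)N(C(CCl)=O)[C:8]([CH2:6][CH:9]1CCCCC1)c1ccccc1C)C`: a tolyl ring with a methyl group ortho to C8, and a nitrogen that bears a chloroacetyl group and a dimethylphenyl ring. C6 bears two hydrogens besides its double bond to C8, and C9 is the radical carbon of the cyclohexyl radical. As drawn, the step is an attack of a carbon radical on the unsubstituted end of a vinyl arene. One bond forms, C6-C9, and C6-C8 turns into a single bond. The product carries its radical centre on C8.

The forecaster reasoned that this new tertiary radical would gain stabilization from the nitrogen lone pair and the tolyl ring. That should make the step clearly exothermic and should point to an early transition state with a long forming bond. The forecaster thought that the cyclohexyl radical would be nucleophilic and that polar matching would help a little. The forecaster reasoned that the ortho methyl group would twist the tolyl ring, and it thought that conjugation at the saddle point would be only partial. That should limit how much the barrier drops. The forecaster argued that free energy should add to the electronic barrier, because low-frequency motions would stiffen at the saddle point.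

For the double bond, the calculation finds C6-C8 of length 1.33 Å at the path's start. The optimised saddle point shows C6-C9 at 2.31 Å at the saddle, beside C6-C8 of length 1.36 Å in the transition state. The guess of 2.32 Å for C6-C9 was 0.01 Å too long. The two bonds then appear as C6-C9 at 1.55 Å at the path's product end and C6-C8 at 1.50 Å at the product end of the path.

How large is the barrier? The geometries and energies stem from a neural network potential, OrbMol v2. The zero is the partners' complex, in gas-phase free energy (1 atm, 298 K, low modes after Grimme). The step has a barrier that comes to 8.4 kcal/mol. The blind guess of 8.0 kcal/mol for the barrier lay 0.4 kcal/mol too low. Overall the step has a reaction energy of -22.0 kcal/mol between the path's two minima. The start is one located arrangement of the partners, in one conformer, which need not be the lowest. The potential was trained to match ωB97M-V in def2-TZVPD.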